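`C/[C:7](CC#N)=[S+:5]\[O-:8].N#C[C:3]#[C:4]C#N`

The bonds to be made are C7-C3 and O8-C4, and no bond has to break outright: `C/[C:7](CC#N)=[S+:5]\[O-:8].N#C[C:3]#[C:4]C#N>>C[C@:7]1(CC#N)[S:5][O:8][C:4](C#N)=[C:3]1C#N`. The step drawn here, read from left to right, is a 1,3-dipolar cycloaddition of a sulfine (a thiocarbonyl oxide) to an alkyne. This sulfine has two forms, and this step starts from the one with the larger group on carbon across from the oxygen; its barrier and reaction energy count from that form alone.

What does the sulfine bring to these bonds? In `C/[C:7](CC#N)=[S+:5]\[O-:8]`, C7 is double-bonded to S5, which carries a formal positive charge. O8 is single-bonded to S5 and carries a formal negative charge. C7 bears a methyl group and a cyanomethyl group, and S5 has no partner beyond C7 and O8.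

What does the alkyne bring? In `N#C[C:3]#[C:4]C#N`, C3 and C4 are joined by a triple bond, and each of these two carbons bears a cyano group.

What becomes of the drawn multiple bonds? C7-S5 drops to a single bond, and C3-C4 drops to a double bond. The formal charges on S5 and O8 are gone.

What does the product contain? `C[C@:7]1(CC#N)[S:5][O:8][C:4](C#N)=[C:3]1C#N` has a ring of five atoms, running C7, S5, O8, C4, C3. C7 carries four different groups and is drawn as a stereocentre with one configuration.

Every structure stays as optimised in the gas phase; a solvent model changes the energy alone; all barriers rest on electronic energies from B3LYP-D3(BJ)/def2-SVP; barriers are heights above the separated molecules. This step's barrier is 10.3 kcal/mol in the gas phase and 10.5 kcal/mol in a conductor-like polarizable continuum model of toluene, a shift of +0.2 kcal/mol with the change of medium. Among the steps counted for the class, 695 in all, the shift of the barrier has +1.7 kcal/mol as its median and +0.9 kcal/mol to +2.3 kcal/mol as the span of eight in ten; this step, itself counted, lies below that span. Turning to a further step of this class, the estimate of the barrier in the conductor-like model of toluene is the value in the gas phase plus 1.7 kcal/mol, in most cases within 0.8 kcal/mol, the farthest that the span runs from its median; the margin is as wide as the shift scatters in the class and says nothing of a model's accuracy. Taking this step as the case, 10.3 kcal/mol plus 1.7 kcal/mol is 12.0 kcal/mol; in the conductor-like model of toluene the calculation finds 10.5 kcal/mol, and that leaves 1.5 kcal/mol, outside the margin; with nothing added the gap would be 0.2 kcal/mol: on this step the rule does worse than leaving the barrier as it is.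

How often such an estimate holds was counted on some computed cases of the class; for further cases it may hold less often.

Oxidised sulfur needs a larger basis than def2-SVP. B3LYP-D3(BJ)/def2-SVP puts this step's gas-phase barrier too low: on the same geometries ωB97M-V/def2-TZVP gives 19.3 kcal/mol.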